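Let us put `C[C:7](=O)[C:6](C)(N)[CH:2](C)C>>C[C:6](N)=[C:2](C)C.C[CH:7]=O` on the board and begin where the forecaster begins. On seeing the structures, the forecaster thought of a four-centre fragmentation that should cost a great deal. The forecaster reasoned that a hydrogen handed to carbon across so small a ring would have poor orbital overlap. It reasoned further that several features should bring the cost down within the range it had in mind. The amino group on C6 was expected to push its lone pair toward the departing acetyl carbon, so that C6-C7 could break with iminium-like character at C6. The forecaster argued that the quaternary C6 should carry a weakened bond to the acetyl group. The forecaster also thought that a tertiary H2 and a tetrasubstituted alkene next to nitrogen should help. It concluded that the barrier should sit at the bottom of that range.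

For the geometry, the forecaster pictured C6-C7 as largely broken, with the acetyl fragment expected to swing round toward H2. The hydrogen was expected to hang between C2 and C7, somewhat closer to C2. The forecaster judged that a heavy-atom bond so stretched, in an energy-consuming reaction, should mean a late transition state.

Before any numbers, we read the drawing ourselves. In the reactant `C[C:7](=O)[C:6](C)(N)[CH:2](C)C`, C7 is the acetyl carbon, C6 bears the amino group and a methyl group, and C2 bears two methyl groups and H2. In the products `C[C:6](N)=[C:2](C)C` and `C[CH:7]=O`, C7-H2 forms, C2-H2 breaks, C6-C7 breaks, and C6-C2 rises to a double bond. At the saddle point the reacting atoms make a ring of four atoms.

The RGD1 data set reports no path followed from this saddle point at a DFT level; it assigned the saddle point to this reaction with a trained classifier. The saddle point and the energies are the set's: electronic energies at B3LYP-D3/TZVP in the gas phase, each side as the set optimised it, each molecule on its own. Ours, at B3LYP-D3(BJ)/def2-SVP on the set's geometries, are the bond orders (Wiberg, IAO basis) and the IAO charges.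

We take the new bond to hydrogen as our opening question, and the optimised saddle point has C7-H2 measuring 1.22 Å at the transition state. On that distance, the forecast of 1.55 Å for C7-H2 was 0.33 Å too long. On the other side of the hydrogen we find C2-H2 measuring 1.65 Å. The forecast that the hydrogen would hang closer to C2 does not hold: it sits closer to C7. Next comes the carbon-carbon bond to the acetyl group, where the geometry shows C6-C7 measuring 1.73 Å. The forecast of 2.50 Å for C6-C7 was 0.77 Å too long.

Now the bond orders, which tell us how far each bond has come. For the hydrogen's two bonds: C7-H2 has made 70% of its change in bond order, and C2-H2 has made 76% of its change in bond order. For the heavy-atom bond, C6-C7 has made 27% of its change in bond order. We note a bond order of 1.06 for C6-C2. Averaging is done for us: the three forming and breaking bonds have made 58% of their change in bond order on average. As to where that places the saddle point, the blind forecast that the transition state would be late does not hold: the saddle point is central.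

The energies remain. The fragmentation comes with a 20.6 kcal/mol reaction energy. For the way back we have a 46.3 kcal/mol reverse barrier above the separate products. In the forward direction the calculation gives a 67.0 kcal/mol barrier above the reactant. Regarding this height, the blind forecast of 78.0 kcal/mol for the barrier was 11.0 kcal/mol too high.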